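On the board we have `c1cc(N2CCC(O)CC2)c(c([C@@](OCC(F)(F)F)([NH2+:8]CCC)[O-:6])c1F)C(=O)O.c1ccc[c:9]([nH:10]1)=[O:4]>>C1(O)CCN(c2c(C(=O)O)c(c(cc2)F)[C@]([OH:6])([NH:8]CCC)OCC(F)(F)F)CC1.[OH:4][c:9]1cccc[n:10]1`. Two bonds have to form, O6-H10 and H8-O4, and two have to break, N8-H8 and N10-H10. In the same step O4-C9 falls to a single bond. What happens here is a proton relay through 2-pyridone that turns a zwitterionic tetrahedral adduct into the neutral form.

Let us see which groups sit on these atoms. In the substrate, N8 carries a propyl chain, H8 and a formal positive charge, and O6 carries a formal negative charge. N8 and O6 are both bonded to one tetrahedral carbon. That carbon also holds a trifluoroethoxy group and a benzene ring, and the two ring positions next to it carry a fluorine and a carboxylic acid group. In the pyridone, H10 sits on N10, O4 is doubly bonded to C9, and N10 and C9 are neighbours. Each partner gives up one hydrogen and receives another, the pyridone at two neighbouring sites around C9. That leaves us with open questions. At the transition state, how far does each hydrogen stand from the nitrogen that holds it in the reactant? Which of the two forming bonds has come further? And what is the barrier?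

Before we put up any numbers, note that Wiberg bond orders were computed with GFN2-xTB. We fix the two outer pictures on the board. In the reactant the calculation finds an N8-H8 separation of 1.04 Å at the reactant end of the path and N10-H10 measuring 1.05 Å at the start of the path. In the product it has O6-H10 of length 1.00 Å at the product end of the path and H8-O4 measuring 1.00 Å at the path's end. Between these pictures, the saddle point shows 1.15 Å for O6-H10 and 1.45 Å for H8-O4 and 1.11 Å for N8-H8 and 1.35 Å for N10-H10 at the saddle. Among the forming bonds we find O6-H10 with a bond order of 0.50 and H8-O4 with a bond order of 0.21. Among the breaking bonds we find N8-H8 with a bond order of 0.67 and N10-H10 with a bond order of 0.37. On the pyridone we have O4-C9 with a bond order of 1.37.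

Now we turn to the energies. For these, barriers count from the minimum on the reactant side, in gas-phase free energy (low modes treated after Grimme, 298 K, 1 atm), unless noted; in that minimum the molecules form one complex. Behind the structures and energies stands OrbMol v2, which is a neural network potential. How high is the saddle point? The calculation arrives at a barrier that comes to 1.4 kcal/mol. And where does the step finish? Here we write down a reaction energy of -2.2 kcal/mol between the minima at either end, with the products together as one complex. A single initial conformer stands behind the barrier. The potential was built to copy ωB97M-V in def2-TZVPD. A shift fitted to DFT on similar steps lowered the energy of the saddle point by three tenths of a kcal/mol.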